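`C[C@H:6]1[CH:8]=[CH:3][CH2:4][N:5]=[N:7]1>>C/[CH:6]=[CH:8]\[CH:3]=[CH2:4].[N:5]#[N:7]`

`Clc1ccc([C@@H:6]2[CH:8]=[CH:3][CH2:4][N:5]=[N:7]2)cc1>>Clc1ccc(/[CH:6]=[CH:8]\[CH:3]=[CH2:4])cc1.[N:5]#[N:7]`

As drawn, from left to right, either reaction is a retro-Diels-Alder loss of dinitrogen from a 3,6-dihydropyridazine to a diene.

The methyl member and the 4-chlorophenyl member share one skeleton: a six-membered ring of four carbon atoms and two nitrogen atoms. In both reactants the ring runs from C6 through N7, N5, C4, C3 and C8 and back to C6. N5-N7 is drawn as a double bond between the two nitrogen atoms, and C8-C3 as a double bond between two of the carbon atoms. C4 is a methylene carbon, and C6 carries one hydrogen and the one group that differs. In both reactions C6-N7 and C4-N5 break, which splits the ring into two molecules. In the same step C6-C8 rises to a double bond, C3-C4 rises to a double bond, C8-C3 drops to a single bond, and N5-N7 becomes a triple bond. The changed group is a methyl group in the methyl member and a 4-chlorophenyl group in the 4-chlorophenyl member. It sits directly on C6, an atom that loses a bond to nitrogen. The products are dinitrogen and an open diene with the chain C6, C8, C3, C4, which ends in a methylene at C4 and bears the changed group at C6.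

The zero of both barriers is the reactant at its lowest located minimum; electronic energy and the level B3LYP-D3(BJ)/def2-SVP apply to every barrier here; which barrier is the lower is said only for gaps over 1.0 kcal/mol; the energies in both media rest on the geometries optimised in the gas phase. The methyl member comes to a barrier of 11.9 kcal/mol in the gas phase, the 4-chlorophenyl member to one of 8.6 kcal/mol, a gap of 3.3 kcal/mol with the 4-chlorophenyl member as the lower. The barriers in a conductor-like polarizable continuum model of toluene are 13.1 kcal/mol for the methyl member and 9.8 kcal/mol for the 4-chlorophenyl member: the 4-chlorophenyl member has the lower barrier, by 3.3 kcal/mol. The change from the gas phase to the conductor-like model of toluene moves the methyl member's barrier by +1.2 kcal/mol and the 4-chlorophenyl member's by +1.2 kcal/mol; the gap, the 4-chlorophenyl member's barrier less the methyl member's, stays at -3.3 kcal/mol: unchanged to the tenth. For the 315 pairs counted in this class, which 253 reactions make up, the sizes of the moves have these medians: 1.1 kcal/mol for a barrier, 0.2 kcal/mol for a gap; for eight of ten gaps the move is 0.4 kcal/mol or less; among the 144 pairs with a called gap in the gas phase the order is the same in the conductor-like model of toluene for 127, the other way round for none and too close to call for 17; the count takes in this pair too. Where a further pair of the class comes in, the gap in the conductor-like model of toluene is estimated as the gap in the gas phase, plus or minus 0.4 kcal/mol in eight cases of ten; the barriers themselves move at least twice as far: 1.1 kcal/mol in the median against 0.2 kcal/mol; none of these numbers says how accurate the continuum model is. For this pair the gap's move is 0.0 kcal/mol: within the 0.4 kcal/mol that covers eight cases of ten; and the order stands: the lower barrier is the 4-chlorophenyl member's in the gas phase and in the conductor-like model of toluene.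

How often such an estimate holds was counted on some computed cases of the class; for further cases it may hold less often.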